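`CC(C)(C)[C:9](=O)[O:3]/[CH:4]=[CH:2]\[CH:7]=[N:1]\C`

What catches the eye on seeing the structures is that the carbonyl carbon C9, which carries a tert-butyl group, is bonded to O3 on the left and to N1 on the right: `CC(C)(C)[C:9](=O)[O:3]/[CH:4]=[CH:2]\[CH:7]=[N:1]\C>>CC(C)(C)[C:9](=O)[N:1](C)/[CH:7]=[CH:2]\[CH:4]=[O:3]`. As drawn, from left to right, this step is a 1,5-shift of an acyl group from oxygen to nitrogen. On the left, O3 is the ester oxygen of an enol ester, and N1 is an imine nitrogen bearing a methyl group. Three carbon atoms, C4, C2 and C7, link O3 to N1. On the right, N1 is an amide nitrogen and O3 is the oxygen of an aldehyde. N1-C9 forms and O3-C9 breaks. C7-C2 rises to a double bond, C4-O3 rises to a double bond, N1-C7 drops to a single bond and C2-C4 drops to a single bond.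

The forecaster pictured N1 attacking C9 with its lone pair as O3-C9 loosened. The forecaster assumed that the double bonds of the backbone would shift along with this attack. The forecaster judged the product to be strongly favoured because an amide should be far more stabilised than an enol ester. The forecaster inferred that the new aldehyde carbonyl would add to this advantage. A clearly downhill step should have its transition state on the reactant side. The forecaster concluded that the transition state would be early. N1-C9 should still be fairly long there, and O3-C9 should have stretched only moderately from its ester value. The barrier was expected to come from two costs. Pyramidalising C9 should cost energy, and breaking the conjugation of the enol ester should cost energy as well. The forecaster thought that such a shift would be accessible but would not be fast at room temperature.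

Three questions remain: how high is the climb, how long are the two changing bonds, and what does the saddle point look like? What follows is electronic energy at ωB97M-V/def2-TZVP on geometries from B3LYP-D3(BJ)/def2-SVP in the gas phase wherever nothing else is named, with each barrier counted from the minimum at the reactant end of the path. The path runs in one stage, and its saddle point has a single imaginary frequency of 330i cm-1. The climb to that point is a barrier of 12.5 kcal/mol in electronic energy above the minimum at the reactant end of the path at ωB97M-V/def2-TZVP//B3LYP-D3(BJ)/def2-SVP in the gas phase. The blind forecast of 27.0 kcal/mol for the barrier in electronic energy above the minimum at the reactant end of the path at ωB97M-V/def2-TZVP//B3LYP-D3(BJ)/def2-SVP in the gas phase came out 14.5 kcal/mol too high. Across the whole step the calculation finds a reaction energy in electronic energy between the minima at the two ends of the path at ωB97M-V/def2-TZVP//B3LYP-D3(BJ)/def2-SVP in the gas phase that comes to -0.7 kcal/mol. At this level and between these two minima, the product is less favoured than the forecaster expected.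

The geometry comes next, beginning with the bond that breaks. The ester linkage starts with O3-C9 measuring 1.38 Å at the reactant end of the path. The saddle point has O3-C9 measuring 1.61 Å at the transition state. The forecast of 1.82 Å for O3-C9 came out 0.21 Å too long. The new amide linkage ends with N1-C9 measuring 1.46 Å at the product end of the path. In the optimised saddle point there is N1-C9 measuring 1.87 Å at the transition state. The forecast of 1.92 Å for N1-C9 came out 0.05 Å too long, which counts as a hit.

The electronic structure of the saddle point is the remaining matter. Charges are IAO charges and bond orders are Wiberg bond orders in the IAO basis, at B3LYP-D3(BJ)/def2-SVP. The two bonds to the acyl carbon appear as N1-C9 with a bond order of 0.47 at the transition state and O3-C9 with a bond order of 0.62. The two chain bonds drawn double on the right stand as C7-C2 with a bond order of 1.24 and C4-O3 with a bond order of 1.29. The two drawn double on the left stand as N1-C7 with a bond order of 1.64 and C2-C4 with a bond order of 1.53. Three atoms at the heart of the shift are N1, O3 and C9. Their charges begin as -0.27 e on N1 at the reactant end of the path, -0.32 e on O3 and 0.53 e on C9. The saddle point carries -0.18 e on N1 at the transition state, -0.36 e on O3 and 0.49 e on C9.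

The motion across the saddle point divides between the two bonds to C9. N1-C9 makes up 68% of the stretching of the two forming and breaking bonds in the imaginary mode, and O3-C9 makes up 32% of the stretching of the two forming and breaking bonds in the imaginary mode. As for the bond orders, N1-C9 has made 48% of its change in bond order at the transition state, and O3-C9 has made 38% of its change in bond order. On average the two forming and breaking bonds stand at 43% of their change in bond order, with a synchronicity of 0.88 at the transition state. The blind forecast that the transition state would be early does not hold: the transition state is central.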